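Take the step as drawn, `c1coc([C:3]#[N+:10][CH-:9][C:4]2=[C:5]([CH3:8])CCC2)c1>>c1coc(/[CH:3]=[N:10]/[CH:9]=[C:4]2/CCC[C:5]2=[CH2:8])c1`: the bond H8-C8 has to break and the bond H8-C3 has to form. The step drawn here, read from left to right, is a [1,6] shift of hydrogen from a methyl group, cis to the dipole on the far carbon of the vinyl group, to the nitrile carbon of a C-vinyl nitrile ylide, giving a 2-azatriene.

Reading the drawing as a synthetic chemist, I see a methyl carbon, C8, bonded to C5 of a five-membered ring, and a furan ring bonded to C3, the nitrile carbon. H8 leaves C8 and ends up on C3, at the other end of the chain through C5, C4, C9 and N10. Along that chain C8-C5 rises to a double bond, C4-C9 rises to a double bond, C5-C4 drops to a single bond, and C3-N10 drops from a triple to a double bond. The formal charges drawn on N10 and C9 are gone in the product.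

Two things are open for anyone planning around this step. How high is the barrier? And how much does that figure change with the level of theory? The saddle point and the minima on both sides were optimised at B3LYP-D3(BJ)/def2-SVP in the gas phase, and every other level is a single-point energy on those structures.

Unless something else is named, barriers are counted from the reactant at its lowest located minimum and given in electronic energy, in the gas phase, at B3LYP-D3(BJ)/def2-SVP. Getting H8 from C8 to C3 costs a barrier of 14.8 kcal/mol in electronic energy above the reactant at its lowest located minimum at B3LYP-D3(BJ)/def2-SVP in the gas phase. Now the other levels, one at a time. The calculation has a barrier of 16.9 kcal/mol in electronic energy above the reactant at its lowest located minimum at B3LYP/6-31G(d)//B3LYP-D3(BJ)/def2-SVP in the gas phase. Next comes a barrier of 16.7 kcal/mol in electronic energy above the reactant at its lowest located minimum at B3LYP/def2-SVP//B3LYP-D3(BJ)/def2-SVP in the gas phase. The third single-point level gives a barrier of 19.1 kcal/mol in electronic energy above the reactant at its lowest located minimum at M06-2X/def2-TZVP//B3LYP-D3(BJ)/def2-SVP in the gas phase. The last one gives a barrier of 16.8 kcal/mol in electronic energy above the reactant at its lowest located minimum at ωB97X-D/6-311+G(d,p)//B3LYP-D3(BJ)/def2-SVP in the gas phase.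

Then the other end of the step, the product with its new H8-C3 bond. Between the two ends the calculation has a reaction energy of -20.9 kcal/mol in electronic energy between the reactant and the product, each at its lowest located minimum at B3LYP-D3(BJ)/def2-SVP in the gas phase. The single-point levels follow in the order used for the barriers, beginning with a reaction energy of -21.5 kcal/mol in electronic energy between the reactant and the product, each at its lowest located minimum at B3LYP/6-31G(d)//B3LYP-D3(BJ)/def2-SVP in the gas phase. Next comes a reaction energy of -20.5 kcal/mol in electronic energy between the reactant and the product, each at its lowest located minimum at B3LYP/def2-SVP//B3LYP-D3(BJ)/def2-SVP in the gas phase. The third entry is a reaction energy of -22.6 kcal/mol in electronic energy between the reactant and the product, each at its lowest located minimum at M06-2X/def2-TZVP//B3LYP-D3(BJ)/def2-SVP in the gas phase. The last is a reaction energy of -22.4 kcal/mol in electronic energy between the reactant and the product, each at its lowest located minimum at ωB97X-D/6-311+G(d,p)//B3LYP-D3(BJ)/def2-SVP in the gas phase.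

How big is each difference in the barrier, measured against the level at which the structures were optimised? Taking the levels in the same order, from B3LYP-D3(BJ)/def2-SVP to B3LYP/6-31G(d)//B3LYP-D3(BJ)/def2-SVP the barrier, counted from the reactant at its lowest located minimum, rises by 2.1 kcal/mol; both barriers are in electronic energy in the gas phase. As for the dispersion term, at B3LYP-D3(BJ)/def2-SVP, in electronic energy, the D3(BJ) dispersion term lowers the barrier, counted from the reactant at its lowest located minimum, by 1.9 kcal/mol. Next, from B3LYP-D3(BJ)/def2-SVP to M06-2X/def2-TZVP//B3LYP-D3(BJ)/def2-SVP the barrier, counted from the reactant at its lowest located minimum, rises by 4.3 kcal/mol; both barriers are in electronic energy in the gas phase. Finally, from B3LYP-D3(BJ)/def2-SVP to ωB97X-D/6-311+G(d,p)//B3LYP-D3(BJ)/def2-SVP the barrier, counted from the reactant at its lowest located minimum, rises by 2.0 kcal/mol; both barriers are in electronic energy in the gas phase.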